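You ask: when these two molecules join up, which of the two paths, endo or exo, has the lower barrier?

Let us begin with the drawing, because the structures already tell us a good deal: `C[c:5]1o[c:6](C)[cH:7][cH:9]1.CC(=O)OC[CH:3]=[O:2]>>CC(=O)OC[C@H:3]1[C@:5]2(C)O[C@@:6](C)([CH:7]=[CH:9]2)[O:2]1`. One partner is `C[c:5]1o[c:6](C)[cH:7][cH:9]1`, a furan with a methyl group on C5 and another on C6. These two carbons are joined through the ring oxygen. C9 stands next to C5 and C7 next to C6, and each of those two carries a hydrogen. The other partner is `CC(=O)OC[CH:3]=[O:2]`, an aldehyde: C3 carries one hydrogen and the acetoxymethyl group, and it is double-bonded to O2.

Two bonds form: C5-C3 and C6-O2. C3-O2 drops to a single bond, C5-C9 and C7-C6 drop to single bonds, and C9-C7 rises to a double bond. The ring oxygen stays in place as a bridge between C5 and C6.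

Here is the fork. Both paths make those same bonds, so the bonds alone cannot tell them apart. They go by the names endo and exo, which refer to the acetoxymethyl group on C3. The endo path ends at `CC(=O)OC[C@@H:3]1[O:2][C@:6]2(C)[CH:7]=[CH:9][C@@:5]1(C)O2` and the exo path at `CC(=O)OC[C@H:3]1[O:2][C@:6]2(C)[CH:7]=[CH:9][C@@:5]1(C)O2`, two products that differ in the arrangement at C3 alone.

Now, what does that leave for an expectation? The forecaster reasoned that the methyl groups on C5 and C6 would flank the group on C3 in both approaches and that this effect would roughly cancel between them. The forecaster thought that the acetoxymethyl group had no pi system close to the reacting atoms and that the ester carbonyl was too remote to help the endo approach. The forecaster judged that the comparison would then come down to the room around that group. The forecaster argued that a bridged bicycle of this kind would be roomier on the side of the one-atom oxygen bridge than on the side of the two-carbon bridge. The forecaster expected that the exo path would have the lower barrier. It also guessed a definite size for the gap between the two barriers.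

Here the level is ωB97M-V/def2-TZVP//B3LYP-D3(BJ)/def2-SVP in the gas phase, energies are told in electronic energy and a barrier is measured from the separated molecules, save where something else is named. The blind forecast that the exo path would have the lower barrier does not hold: the barrier in electronic energy above the separated molecules at ωB97M-V/def2-TZVP//B3LYP-D3(BJ)/def2-SVP in the gas phase on the exo path, 22.0 kcal/mol, is higher than that on the endo path, 19.6 kcal/mol. On the size of the gap, the blind forecast of 1.5 kcal/mol for the gap by which the exo path would lie below the other, both barriers taken in electronic energy above the separated molecules at ωB97M-V/def2-TZVP//B3LYP-D3(BJ)/def2-SVP in the gas phase, came out 3.9 kcal/mol too large.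

Let us go to the two saddle points themselves, where the reacting atoms form a ring of six atoms: C5, C3, O2, C6, C7 and C9. The optimised endo structure shows 1.85 Å for C5-C3 and 2.03 Å for C6-O2 at the endo transition state. On the exo side we find 1.89 Å for C5-C3 and 2.02 Å for C6-O2 at the exo transition state. Comparing the two saddle points in energy, the endo path is favoured over the exo path, of the paths computed. The barrier in electronic energy above the separated molecules at ωB97M-V/def2-TZVP//B3LYP-D3(BJ)/def2-SVP in the gas phase of the exo path lies 2.4 kcal/mol above that of the endo path.

What sets the two structures apart? Take the forming bonds one question at a time, and for that we need a measure of how far each has come. The bond orders are of Wiberg's kind, in the IAO basis, at B3LYP-D3(BJ)/def2-SVP. Where does each saddle point stand on its path? The transition state is central in both paths. Within each ring, the two forming bonds can be compared: at the endo transition state, C6-O2 is less advanced than C5-C3, and at the exo transition state, C6-O2 is less advanced than C5-C3. Now set the paths side by side: the two paths are about the same in the C6-O2 distance, the share of its change in bond order that C5-C3 has made and the share of its change in bond order that C6-O2 has made, all at the transition state. The new carbon-carbon bond comes next: C5-C3 at the endo transition state, 1.85 Å, is shorter than that bond at the exo transition state, 1.89 Å.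

What about the far end of each path, the two products? The reaction energy in electronic energy between the separate, relaxed molecules of the two sides at ωB97M-V/def2-TZVP//B3LYP-D3(BJ)/def2-SVP in the gas phase on the endo path, -2.8 kcal/mol, and that on the exo path, -1.9 kcal/mol, are about the same. A second pair of barriers stands beside these: the barrier in electronic energy above the separated molecules at B3LYP-D3(BJ)/def2-SVP in the gas phase on the endo path, 18.5 kcal/mol, is lower than that on the exo path, 20.7 kcal/mol.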